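Two bonds have to break in `COC(=O)[C:2]1=[C:9](c2ccccc2Cl)[C@H:1]2O[C@@H:3]1[CH:8]=[CH:5]2>>COC(=O)[c:2]1[c:9](-c2ccccc2Cl)[cH:1]o[cH:3]1.[CH:5]#[CH:8]`: C1-C5 and C3-C8. The step drawn here, read from left to right, is a retro-Diels-Alder loss of an alkyne from a 7-oxanorbornadiene to a furan. Nothing new has to be made between atoms that start apart; every other change is a change of bond order between atoms that are already neighbours. One molecule goes in and two come out.

Take the reactant as drawn: a six-membered carbon ring of C1, C9, C2, C3, C8 and C5, with an oxygen bridging C1 and C3. Those two bridgehead carbons each carry one hydrogen, and both are drawn as stereocentres. C2 and C9 are joined by a double bond, and so are C8 and C5. C2 carries the methyl ester group. C9 carries the ortho-chlorophenyl group, with its chlorine on the ring carbon next to the point of attachment. C5 and C8 each carry one hydrogen and nothing else beyond their ring bonds. C5 is bonded to C1 and C8 is bonded to C3, which makes these two carbons the bridge that leaves. The oxygen stays bonded to C1 and C3, and the ester group and the aryl ring keep all their own bonds from left to right.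

In the same step, C8-C5 rises to a triple bond, C1-C9 and C2-C3 each rise to a double bond, and C9-C2 drops to a single bond. The new ring is a furan of the oxygen, C1, C9, C2 and C3, with the ester on C2, the ortho-chlorophenyl group on C9 and one hydrogen each on C1 and C3, and the departing carbons C5 and C8 are acetylene.

The geometries come from B3LYP-D3(BJ)/def2-SVP; the barriers, electronic energies in the gas phase, count from the reactant at its lowest located minimum. This step's barrier reads 38.3 kcal/mol at M06-2X/def2-TZVP and 41.4 kcal/mol at ωB97M-V/def2-TZVP, a move by +3.1 kcal/mol. The class's own record, 153 steps computed alike: a median move of +3.8 kcal/mol, eight of ten from +3.4 kcal/mol to +4.3 kcal/mol: this step lies under the lower end of that span. What to allow for on a next step of this class computed alike: 0.5 kcal/mol around the barrier at M06-2X/def2-TZVP with the class's median added, as in eight of ten or more of these steps. For this step the sum is 42.1 kcal/mol and the barrier at ωB97M-V/def2-TZVP 41.4 kcal/mol: 0.7 kcal/mol apart, outside the allowance.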